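`C[C:7]1=[CH:6]C[CH:1]=[CH:4]1.C1COC([CH:3]=[O:8])O1>>C[C:7]1=[CH:4][C@H:1]2C[C@@H:6]1[O:8][C@@H:3]2C1OCCO1`

`C[C:7]1=[CH:6]C[CH:1]=[CH:4]1.CCC[CH:3]=[O:8]>>CCC[C@@H:3]1[C@@H:1]2C[C@@H:6]([C:7](C)=[CH:4]2)[O:8]1`

The two reactions shown share their class: either one, taken from left to right as drawn, is a hetero-Diels-Alder reaction of a diene with a heterodienophile.

The 1,3-dioxolan-2-yl member and the propyl member share the diene on the left-hand side: a five-membered carbon ring with double bonds at C1-C4 and C7-C6, a methyl group on C7, and a ring methylene between C1 and C6. Its partner on that side, in each member, is an aldehyde with the carbon-oxygen double bond C3-O8. The right-hand side of each member is one bicyclic molecule, in which a six-membered ring of C1, C3, O8, C6, C7 and C4 is bridged by that methylene. Two bonds are new there: C1-C3 and C6-O8. C1-C4, C7-C6 and C3-O8 each drops to a single bond. C4-C7, single on the left-hand side, rises to a double bond. The one group that is changed sits on C3: the 1,3-dioxolan-2-yl member carries a 1,3-dioxolan-2-yl group there, the propyl member a propyl group. On the left-hand side the group stands on the aldehyde carbon; on the right-hand side it stands on the same atom, now bonded to O8 and C1. In both members and on both sides, it sits directly on an atom whose bonds change.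

The same structures, those optimised at B3LYP-D3(BJ)/def2-SVP, are used at both levels; for both members the reaction energy is taken between the separate, relaxed molecules of the two sides, right-hand side less left-hand side; lower means further towards the negative; at 1.0 kcal/mol or less apart, two reaction energies are too close to call; the four reaction energies are electronic energies, computed for the gas phase.

At B3LYP-D3(BJ)/def2-SVP, -16.6 kcal/mol is computed as the reaction energy of the 1,3-dioxolan-2-yl member, -9.1 kcal/mol as that of the propyl member; the difference comes to 7.5 kcal/mol, and the lower value belongs to the 1,3-dioxolan-2-yl member.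

The 1,3-dioxolan-2-yl member has a reaction energy of -17.6 kcal/mol at ωB97M-V/def2-TZVP, the propyl member one of -11.4 kcal/mol: a difference of 6.2 kcal/mol, and the 1,3-dioxolan-2-yl member lies lower.

Run the propyl member's reaction forwards and the 1,3-dioxolan-2-yl member's backwards, on paper: the energy of that exchange is the propyl member's reaction energy less the 1,3-dioxolan-2-yl member's.

The shifts from B3LYP-D3(BJ)/def2-SVP to ωB97M-V/def2-TZVP are -1.0 kcal/mol (the 1,3-dioxolan-2-yl member) and -2.3 kcal/mol (the propyl member); that takes the difference from +7.5 kcal/mol to +6.2 kcal/mol: a change of 1.3 kcal/mol.

For this class the count runs over 1,499 pairs, which draw on 1,358 reactions: by size, reaction energies shift by 1.3 kcal/mol in the median and differences change by 0.5 kcal/mol; eight in ten differences change by no more than 1.3 kcal/mol; a lower member is named at B3LYP-D3(BJ)/def2-SVP in 1,075 pairs; at ωB97M-V/def2-TZVP that member stays lower in 960, gives way in 2, and the call is too close in 113; the pairs counted for the class include this pair.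

If a pair is a new one of this class, the difference at B3LYP-D3(BJ)/def2-SVP is kept as the estimate at ωB97M-V/def2-TZVP, with 1.3 kcal/mol either way covering eight cases out of ten; of the 1,075 ranked pairs the ranking survives in 960; single reaction energies are shifted at least twice as much, 1.3 kcal/mol against 0.5 kcal/mol in the median; the accuracy of either level is not what these counts test.

In this pair the difference changes by 1.3 kcal/mol, within the rule's 1.3 kcal/mol; and the 1,3-dioxolan-2-yl member keeps the lower reaction energy from B3LYP-D3(BJ)/def2-SVP to ωB97M-V/def2-TZVP.

How often such an estimate holds was counted on some computed cases of the class; for further cases it may hold less often.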